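The groups on and next to the reacting atoms can be read straight off the reaction as drawn, `C1CC1[N+:4](=[CH2:2])[O-:5].C/[CH:1]=[CH:6]/C=O>>C[C@H:1]1[CH2:2][N:4](C2CC2)[O:5][C@@H:6]1C=O`.

As drawn, from left to right, this step is a 1,3-dipolar cycloaddition of a nitrone to an alkene.

The nitrone stands on the left. Its N4 carries a formal positive charge and a cyclopropyl group, O5 carries a formal negative charge, and C2 is a methylene end joined to N4 by a double bond. The other starting molecule is an unsaturated aldehyde with a trans double bond between C1 and C6. C1 bears a methyl group and one hydrogen, while C6 bears a formyl group and one hydrogen.

The right side shows a single molecule with no formal charges, built around a saturated five-membered ring that holds a nitrogen and an oxygen side by side. Two new bonds close that ring: C2-C1 forms, joining the methylene end to the methyl-bearing carbon, and O5-C6 forms, joining the oxygen to the formyl-bearing carbon. C2-N4 drops to a single bond, and C1-C6 drops to a single bond. The methyl and formyl groups now sit on neighbouring ring carbons, and C1 and C6 are each drawn as a stereocentre with four different substituents.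

The energies are electronic, in the gas phase; both levels are run on one set of geometries, from B3LYP-D3(BJ)/def2-SVP; a reaction energy is the difference between the separate, relaxed molecules of the two sides.

This step's reaction energy reads -28.6 kcal/mol at M06-2X/def2-TZVP and -30.6 kcal/mol at ωB97M-V/def2-TZVP; the shift is -2.0 kcal/mol.

In this class, with 482 steps counted, the median shift is -1.6 kcal/mol and eight of ten fall between -2.5 kcal/mol and -0.8 kcal/mol; this step is among those counted and lies inside that span.

Given a further step of the class, its reaction energy at M06-2X/def2-TZVP less 1.6 kcal/mol stands for the one at ωB97M-V/def2-TZVP, give or take 0.9 kcal/mol, that span's farthest reach from its median; what the margin covers is the shift's spread among the counted steps, not the error of either level.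

Worked on this step, -28.6 kcal/mol less 1.6 kcal/mol makes -30.2 kcal/mol; the value computed at ωB97M-V/def2-TZVP is -30.6 kcal/mol; the difference, 0.4 kcal/mol, is inside the margin.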